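Given `[NH+:5]1(CCCC1)[C@@](C1N2C(C[C@@H]([C@H]2SC=1[C@@H]1CCCO1)C(=O)O)=O)(OCC(F)(F)F)[O-:10].[nH:8]1cccc[c:1]1=[O:3]>>[C@H]1(C(O)=O)CC(N2C(=C(S[C@H]12)[C@@H]1CCCO1)[C@]([N:5]1CCCC1)(OCC(F)(F)F)[OH:10])=O.[OH:3][c:1]1[n:8]cccc1`, the forecaster thought of a charge-separated adduct that would be very poorly stabilised. The drawing shows a proton relay through 2-pyridone that turns a zwitterionic tetrahedral adduct into the neutral one. The substrate carries a negative charge on O10 and a positive charge on N5, and both atoms are bonded to one carbon, which also bears the trifluoroethoxy group. N5 belongs to a five-membered ring and carries H5. The pyridone carries H8 on N8, and its O3 is double-bonded to C1. In the products O10 carries the former H8, O3 carries the former H5, and neither N5 nor O10 bears a charge. Two bonds form, O10-H8 and H5-O3, and two break, N5-H5 and N8-H8, while O3-C1 drops to a single bond. H8 goes from N8 to O10 and H5 goes from N5 to O3, so each molecule gives up one proton and takes up one.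

The forecaster reasoned that O10 would remain a strong base and N5-H5 a strong acid. The trifluoroethoxy group was thought to temper the alkoxide only slightly. The forecaster concluded that the alkoxide would be the strongest driver of the step. H8 should therefore stand close to O10 at the saddle, with O10-H8 only modestly longer than a normal hydroxyl bond. The forecaster expected H5 to have moved toward O3 as negative charge gathered on the pyridone oxygen. N5-H5 should then be clearly elongated, and H5 should remain attached to N5. The forecaster expected a low free energy barrier. It reasoned that the zero-point energy of the proton stretches would be lost at the saddle point, and that this loss should reduce the barrier further.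

The first question is how high the barrier stands. The neural network potential OrbMol v2 produced energies and structures. Gas-phase free energy (298 K and 1 atm, low modes after Grimme) is meant, counted from the reactant-side minimum, unless said otherwise; at the reactant end the molecules form one complex. The reactants face a barrier that comes to 1.6 kcal/mol; the blind guess of 3.0 kcal/mol for the barrier lies 1.4 kcal/mol over the calculated value. For the whole step the computation shows a reaction energy that comes to -1.2 kcal/mol from start to end of the path, where the products stay together as one complex. The path started from one initial conformer.

The next question concerns the four bonds that carry the two protons. For the two bonds that break, the optimised structures have an N5-H5 separation of 1.05 Å at the path's reactant end and N8-H8 at 1.05 Å at the path's start. For the two bonds that form, the computed values are O10-H8 at 1.00 Å at the end of the path and H5-O3 at 1.01 Å at the product end. Between these two sets of values lies the saddle point, where bond orders describe each contact as well as lengths do. Bond orders are Wiberg's, by GFN2-xTB. Around H8 the computed values are O10-H8 with a bond order of 0.50 at the saddle and N8-H8 with a bond order of 0.36. Around H5 the computation returns N5-H5 with a bond order of 0.66 and H5-O3 with a bond order of 0.23. The carbon-oxygen bond of the pyridone appears as O3-C1 with a bond order of 1.39. The lengths at the saddle point remain, taken one proton's bonds at a time. Of the two bonds that form, H5-O3 at the saddle, 1.44 Å, is longer than O10-H8, 1.15 Å; the blind forecast of 1.17 Å for O10-H8 at the saddle point is 0.02 Å longer than the calculated value. Of the two bonds that break, N8-H8 at the saddle point, 1.35 Å, is longer than N5-H5, 1.11 Å; the blind guess of 1.15 Å for N5-H5 at the saddle point is 0.04 Å longer than the calculated value. The potential was fitted to ωB97M-V/def2-TZVPD. A correction fitted to DFT on like steps lowered the energy of the saddle point by three tenths of a kcal/mol.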